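Look at the reaction as drawn: `C1(O[C@H](CN1c1ccc(-c2[c:9]c(c(C#N)cc2)OC[CH:8]=[CH2:4])cn1)CO)=O>>C([C@@H]1OC(=O)N(C1)c1ncc(-c2[c:9]3c(OC[CH:8][CH2:4]3)c(C#N)cc2)cc1)O`. What sits around the reacting atoms? C9 stands between the ring carbon bearing the ether oxygen and the ring carbon bearing the pyridine ring. Along the ether chain you count a methylene group, then C8, then C4, the terminal carbon of the alkene. The cyano group sits next to the carbon bearing the oxygen. In kind, the step is an attack of an aryl radical on an allyl group that makes a six-membered ring. What has to change? C4-C9 forms, and C4-C8 becomes a single bond.

What would you expect from these structures alone? The forecaster reasoned that an aryl radical should be very reactive because its unpaired electron occupies a high-energy in-plane orbital. It reasoned that a strong carbon-carbon sigma bond should form at the cost of a much weaker pi bond, so the step should be strongly exothermic with an early transition state. It expected some penalty because the short tether would have to bend to bring the radical orbital to C4. The forecaster assumed that the cyano and pyridyl groups would alter the barrier only slightly. The forecaster guessed a value for the barrier on these lines, and it inferred a long C4-C9 in the transition structure.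

So what do the structures look like? In the reactant you find C4-C8 at 1.32 Å at the path's start. The saddle point shows C4-C9 of length 2.30 Å in the transition state, beside C4-C8 measuring 1.35 Å at the saddle. As to the new bond, the guess of 2.30 Å for C4-C9 turned out right to the printed digit. The product has C4-C9 of length 1.51 Å at the end of the path, with C4-C8 at 1.49 Å at the product end of the path.

How large is the barrier? Now for the energies: the measure is gas-phase electronic energy, from the minimum on the reactant side. Behind the geometries and energies stands the neural network potential OrbMol v2. The computation shows a barrier of 7.0 kcal/mol. The blind forecast of 7.0 kcal/mol for the barrier turned out right to the printed digit. And where does the step finish? For the whole step, you read a -36.1 kcal/mol reaction energy from the first minimum to the last. The path was followed from a single starting conformer. The potential approximates ωB97M-V/def2-TZVPD.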